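Two new bonds have to be made in `C=C/[CH:4]=[N+:6](/C)[O-:9].C[C:2](C1CC1)=[CH2:3]>>C=C[C@@H:4]1[N:6](C)[O:9][CH2:3][C@:2]1(C)C1CC1`: C4-C2 and O9-C3. No bond is drawn as breaking outright, yet two double bonds of the drawing are spent: C4-N6 drops to a single bond and C2-C3 drops to a single bond. The step drawn here, read from left to right, is a 1,3-dipolar cycloaddition of a nitrone to an alkene.

What does the drawing itself tell? C4 carries the vinyl group and one hydrogen, N6 carries the methyl group and a formal positive charge, and O9 carries a formal negative charge. On the alkene, C2 bears a methyl group and a cyclopropyl ring, while C3 is a methylene end. C2 has no hydrogen, so the new C4-C2 bond makes a carbon with four carbon neighbours.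

A sceptic asks next where the structures come from. The saddle point and the minima on both sides were optimised at B3LYP-D3(BJ)/def2-SVP, and every other level here is a single point on those structures. At the saddle point the reacting atoms form a ring of five atoms, and its shape is endo, with the methyl group as the reference. How high is the barrier on these structures? Does the number stay put when the basis set changes? And when the basis set stays and the functional changes?

Before any number can be trusted, its terms must be clear: unless something else is named, an energy here is an electronic energy at B3LYP-D3(BJ)/def2-SVP in the gas phase and a barrier is counted from the separated molecules. For the level of the geometry, the calculation finds a 16.1 kcal/mol barrier in electronic energy above the separated molecules at B3LYP-D3(BJ)/def2-SVP in the gas phase. What does a second basis set say? A single point on the same structures yields a 22.1 kcal/mol barrier in electronic energy above the separated molecules at B3LYP-D3(BJ)/def2-TZVP//B3LYP-D3(BJ)/def2-SVP in the gas phase. And a second functional? Those structures return a 15.0 kcal/mol barrier in electronic energy above the separated molecules at PBE0-D3(BJ)/def2-SVP//B3LYP-D3(BJ)/def2-SVP in the gas phase.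

Now the two ends of the path, put to the same test. The level of the geometry has a reaction energy of -20.8 kcal/mol in electronic energy between the separate, relaxed molecules of the two sides at B3LYP-D3(BJ)/def2-SVP in the gas phase. With the second basis set, the entry is a reaction energy of -13.8 kcal/mol in electronic energy between the separate, relaxed molecules of the two sides at B3LYP-D3(BJ)/def2-TZVP//B3LYP-D3(BJ)/def2-SVP in the gas phase. With the second functional, it is a reaction energy of -27.9 kcal/mol in electronic energy between the separate, relaxed molecules of the two sides at PBE0-D3(BJ)/def2-SVP//B3LYP-D3(BJ)/def2-SVP in the gas phase.

How large is each difference in the barrier, counted against the level of the geometry? Take the basis set again: from B3LYP-D3(BJ)/def2-SVP to B3LYP-D3(BJ)/def2-TZVP//B3LYP-D3(BJ)/def2-SVP the barrier, counted from the separated molecules, rises by 6.0 kcal/mol; both barriers are in electronic energy in the gas phase. Then the functional: from B3LYP-D3(BJ)/def2-SVP to PBE0-D3(BJ)/def2-SVP//B3LYP-D3(BJ)/def2-SVP the barrier, counted from the separated molecules, falls by 1.1 kcal/mol; both barriers are in electronic energy in the gas phase. Outside that comparison, ωB97M-V/def2-TZVP, which benchmarks usually find more accurate, gives this step a barrier of 20.7 kcal/mol and a reaction energy of -27.9 kcal/mol on the same geometries.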